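Student: Which bonds change in `O=[S@:8]1[CH2:7][CH:4]=[CH:1][C@H:2](c2ccccn2)[O:9]1>>O=[S:8]=[O:9].c1ccc(/[CH:2]=[CH:1]/[CH:4]=[CH2:7])nc1`, and what margin do I keep on the barrier of a further step of this class?

Tutor: C7-S8 and C2-O9 are the two bonds that have to break. The step drawn here, read from left to right, is a retro-hetero-Diels-Alder loss of sulfur dioxide from a sultine to a diene. The reactant is a six-membered ring running from S8 through C7, C4, C1, C2 and O9 back to S8, with a double bond at C4-C1. S8 carries a further oxygen by a double bond and is a stereocentre as drawn. C7 is a methylene group joined to S8 and C4. C2 is the other stereocentre: it bears one hydrogen and a pyridine ring, joined through the ring carbon next to the nitrogen. In the products, O9-S8 rises to a double bond, and S8 leaves with its two oxygens as sulfur dioxide. C7-C4 and C1-C2 each rise to a double bond, and C4-C1 drops to a single bond. The new diene has a methylene end at C7 and bears the pyridine ring on C2, with the C1-C2 double bond drawn trans. At the saddle point the reacting atoms form a ring of six atoms, exo in shape.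

In this class one molecule passes through the saddle point; level, geometries and harmonic frequencies: B3LYP-D3(BJ)/def2-SVP, gas phase; both barriers count from the reactant at its lowest located minimum. At absolute zero the vibrations still hold energy, the zero-point energy; its change up to the saddle point corrects the electronic barrier. This step's barrier is 15.9 kcal/mol in electronic energy and 14.5 kcal/mol with zero-point energy: a correction of -1.4 kcal/mol. Four in five of 324 counted steps of the class show a correction from -1.9 kcal/mol to -1.5 kcal/mol, median -1.7 kcal/mol; this step's correction lies over that range. A margin of 0.2 kcal/mol around the electronic barrier less 1.7 kcal/mol took in at least four in five of these steps: keep it for a further step. The rule's answer for this step is 14.2 kcal/mol, the calculated barrier 14.5 kcal/mol; they part by 0.3 kcal/mol: outside the margin.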